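Two groups stand beside the reacting atoms in `CC[C:3]([CH:8]=[CH2:7])=[CH2:6].CC(=O)OC[CH:9]=[O:4]>>CC[C:3]1=[CH:8][CH2:7][C@H:9](COC(C)=O)[O:4][CH2:6]1`. An ethyl group sits on C3, the inner carbon of the diene that carries the methylene end C6, and an acetoxymethyl group sits on C9, the carbonyl carbon, where a methylene carbon separates the ester group from C9. The other end of the diene, C7, is a methylene joined to C8, and C8 carries a hydrogen as its one substituent. Reading across to `CC[C:3]1=[CH:8][CH2:7][C@H:9](COC(C)=O)[O:4][CH2:6]1`, C7-C9 forms and C6-O4 forms, so a six-membered ring of C3, C8, C7, C9, O4 and C6 closes. Within that ring, C8-C3 rises to a double bond, while C7-C8 and C3-C6 drop to single bonds. C9-O4 drops to a single bond as well. The ethyl group stays on C3, and the acetoxymethyl group stays on C9, which is a stereocentre in the product as drawn.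

As drawn, from left to right, this step is a hetero-Diels-Alder reaction of a diene with a heterodienophile.

At the saddle point the reacting atoms form a ring of six atoms, and the shape is endo, with the acetoxymethyl group as the reference. This saddle point and the minima on both sides were optimised at B3LYP-D3(BJ)/def2-SVP, and every other level discussed here is a single point on those geometries. Two questions are open for this one saddle point. How high is the barrier at each level, and what energy separates the two sides of the step? Which level deserves trust lies outside this discussion.

The setting, unless another is named: electronic energy, B3LYP-D3(BJ)/def2-SVP, the gas phase, with a barrier measured from the separated molecules.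

The calculation gives the step a barrier that comes to 16.1 kcal/mol in electronic energy above the separated molecules at B3LYP-D3(BJ)/def2-SVP in the gas phase. Between reactants and product stands a reaction energy that comes to -29.9 kcal/mol in electronic energy between the separate, relaxed molecules of the two sides at B3LYP-D3(BJ)/def2-SVP in the gas phase.

What do the same structures give with another basis set? The single point at B3LYP-D3(BJ)/6-31G(d) is the next to consider. Here the step carries a barrier that comes to 15.0 kcal/mol in electronic energy above the separated molecules at B3LYP-D3(BJ)/6-31G(d)//B3LYP-D3(BJ)/def2-SVP in the gas phase. The two sides of the step are separated by a reaction energy that comes to -29.9 kcal/mol in electronic energy between the separate, relaxed molecules of the two sides at B3LYP-D3(BJ)/6-31G(d)//B3LYP-D3(BJ)/def2-SVP in the gas phase. In electronic energy in the gas phase, the change from B3LYP-D3(BJ)/def2-SVP to B3LYP-D3(BJ)/6-31G(d)//B3LYP-D3(BJ)/def2-SVP lowers the barrier, counted from the separated molecules, by 1.1 kcal/mol.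

The remaining level, ωB97X-D/6-311+G(d,p), has a functional and a basis set of its own. What does it give for the same saddle point? The computed step has a barrier that comes to 22.1 kcal/mol in electronic energy above the separated molecules at ωB97X-D/6-311+G(d,p)//B3LYP-D3(BJ)/def2-SVP in the gas phase. For the two sides, this single point yields a reaction energy that comes to -29.0 kcal/mol in electronic energy between the separate, relaxed molecules of the two sides at ωB97X-D/6-311+G(d,p)//B3LYP-D3(BJ)/def2-SVP in the gas phase. In electronic energy in the gas phase, the change from B3LYP-D3(BJ)/def2-SVP to ωB97X-D/6-311+G(d,p)//B3LYP-D3(BJ)/def2-SVP raises the barrier, counted from the separated molecules, by 6.0 kcal/mol.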